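Look at the structures as drawn: `c1c(ccc(c1)/N=N/c1[c:2]c(OC[CH:1]=[CH2:5])c(c(C)c1)O)S(=O)(=O)Nc1ncccc1>>c1(/N=N/c2cc(C)c(c3[c:2]2[C@H:1](CO3)[CH2:5])O)ccc(cc1)S(=O)(=O)Nc1ccccn1`. Which groups sit on or next to the reacting atoms? C2 is a ring carbon with no hydrogen drawn on it. One of its ring neighbours carries the azo group, which links it to a second benzene ring bearing the sulfonamide group and its pyridine ring. The other ring neighbour carries the ether oxygen, and that oxygen holds the allyl chain through a methylene carbon. C1 is the inner alkene carbon of that chain, with one hydrogen, and C5 is the terminal methylene carbon. The hydroxyl group stands on the ring carbon beside the ether carbon, and the methyl group stands beside that one.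

As drawn, the step is a five-membered ring closure by an aryl radical onto an allyl group. What must change? C1-C2 forms, and C5-C1 drops to a single bond. In the product, C1 is a ring atom and C5 is a methylene end attached to it.

Two questions are open. How far apart are C1 and C2 in the transition state? And how long is C5-C1 there? The alkene bond shows a C5-C1 distance of 1.32 Å at the reactant end of the path. Now the saddle point: the calculation yields C1-C2 measuring 2.31 Å at the saddle and C5-C1 at 1.34 Å in the transition state. And with the ring closed? The two bonds show C1-C2 of length 1.52 Å at the path's end and C5-C1 at 1.48 Å at the end of the path.

For the energies, the zero is the minimum at the start of the path, with gas-phase free energy (low modes after Grimme, at 298 K and 1 atm). Behind both energies and geometries stands a neural network potential, OrbMol v2. How high does the barrier lie? The calculation shows a 3.3 kcal/mol barrier. And where does the step end? The closure comes with a -32.6 kcal/mol reaction energy, from the first minimum to the last. The barrier is that of one initial conformer. The potential imitates ωB97M-V with def2-TZVPD.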